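Take the structures as drawn: `C=C/[CH:4]=[C:1](c1ccccn1)\[CH:3]=[CH:6]/[CH3:9]>>C=C[CH2:4]/[C:1](c1ccccn1)=[CH:3]\[CH:6]=[CH2:9]`. On the left, C9 is a methyl carbon that carries H9, and it is joined to C6. C6 is double-bonded to C3, and C3 is joined to C1. C1 carries the pyridyl ring and is double-bonded to C4, and C4 carries a vinyl group. On the right, the H9-C4 bond has formed and the H9-C9 bond is gone. C4 is now a saturated carbon bearing the vinyl group, and C9 is a methylene end. C9-C6 rises to a double bond and C6-C3 drops to a single bond. C3-C1 rises to a double bond and C1-C4 drops to a single bond.

As drawn, from left to right, this step is a [1,5]-sigmatropic hydrogen shift.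

The forecaster reasoned that the reactant was a conjugated triene and that the product broke this up into a diene plus an isolated vinyl group. It argued that an internal double bond became a terminal one. Both changes should cost stability, so the step should be uphill. The forecaster pictured H9 bridging C9 and C4 in a cyclic transition state. It thought that the pyridyl group and the vinyl group offered no special stabilisation. The uphill energy should also push the barrier upward.

Now for real numbers. What follows is electronic energy at ωB97M-V/def2-TZVP on geometries from B3LYP-D3(BJ)/def2-SVP in the gas phase, with each barrier counted from the reactant at its lowest located minimum, wherever nothing else is named. The calculation puts the step at a barrier of 42.0 kcal/mol at ωB97M-V/def2-TZVP//B3LYP-D3(BJ)/def2-SVP in the gas phase, in electronic energy, above the reactant at its lowest located minimum. The blind forecast of 36.0 kcal/mol for the barrier in electronic energy above the reactant at its lowest located minimum at ωB97M-V/def2-TZVP//B3LYP-D3(BJ)/def2-SVP in the gas phase lies 6.0 kcal/mol under the calculated value.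

The same saddle point can also be quoted in other kinds of energy. Zero-point energy is the vibrational energy a molecule keeps even at absolute zero. Going from electronic energy to electronic energy with zero-point energy at B3LYP-D3(BJ)/def2-SVP in the gas phase lowers the barrier, counted from the reactant at its lowest located minimum, by 3.0 kcal/mol. Going from electronic energy to enthalpy at B3LYP-D3(BJ)/def2-SVP in the gas phase lowers the barrier, counted from the reactant at its lowest located minimum, by 3.7 kcal/mol. For free energy, the step shows a barrier of 39.9 kcal/mol at ωB97M-V/def2-TZVP//B3LYP-D3(BJ)/def2-SVP in the gas phase, in free energy (harmonic, 1 M), above the reactant at its lowest located minimum. With the low modes handled separately, going from electronic energy to free energy (low modes after Grimme, 1 M) at B3LYP-D3(BJ)/def2-SVP in the gas phase lowers the barrier, counted from the reactant at its lowest located minimum, by 2.2 kcal/mol.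

Now keep the geometries and change the method. With the saddle point and the minima on both sides kept as optimised at B3LYP-D3(BJ)/def2-SVP, the barrier in electronic energy above the reactant at its lowest located minimum in the gas phase comes to 38.3 kcal/mol at B3LYP-D3(BJ)/def2-SVP, 39.8 kcal/mol at B3LYP-D3(BJ)/6-31G(d), 42.1 kcal/mol at M06-2X/def2-TZVP, 37.4 kcal/mol at PBE0-D3(BJ)/def2-TZVP and 42.0 kcal/mol at ωB97M-V/def2-TZVP.

Solvent comes at the end of this list. Going from the gas phase to the SMD (solvation model based on density) continuum model of toluene at B3LYP-D3(BJ)/def2-SVP, in electronic energy, moves the barrier, counted from the reactant at its lowest located minimum, by 0.2 kcal/mol: the two values count as about the same. With a second solvent, going from the gas phase to the SMD (solvation model based on density) continuum model of acetonitrile at B3LYP-D3(BJ)/def2-SVP, in electronic energy, moves the barrier, counted from the reactant at its lowest located minimum, by 0.2 kcal/mol: the two values count as about the same.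

That leaves where the step leads. The calculation finds a reaction energy of 4.0 kcal/mol at ωB97M-V/def2-TZVP//B3LYP-D3(BJ)/def2-SVP in the gas phase, in electronic energy, between the reactant and the product, each at its lowest located minimum. The blind forecast of 6.0 kcal/mol for the reaction energy in electronic energy between the reactant and the product, each at its lowest located minimum at ωB97M-V/def2-TZVP//B3LYP-D3(BJ)/def2-SVP in the gas phase lies 2.0 kcal/mol over the calculated value and counts as a hit. The path shows a reaction energy of -0.9 kcal/mol at ωB97M-V/def2-TZVP//B3LYP-D3(BJ)/def2-SVP in the gas phase, in electronic energy, between the minima at the two ends of the path.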